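As drawn, the oxazol-2-yl member, `C[C:2](C)=[N+:7]=[N-:5].c1coc(C[C:1]#[CH:3])n1>>C[C:2]1(C)[N:7]=[N:5][CH:3]=[C:1]1Cc1ncco1`, and the 3-furyl member, `C[C:2](C)=[N+:7]=[N-:5].c1cc(C[C:1]#[CH:3])co1>>C[C:2]1(C)[N:7]=[N:5][CH:3]=[C:1]1Cc1ccoc1`, put the same groups on the reacting atoms. Both start from the same diazo partner, `C[C:2](C)=[N+:7]=[N-:5]`, and they differ in the alkyne: `[CH:3]#[C:1]Cc1ncco1` in one case and `[CH:3]#[C:1]Cc1ccoc1` in the other. C2 bears two methyl groups, C3 bears one hydrogen, and C1 bears a methylene group. The bonds C2-C1 and N5-C3 form, and a ring of five atoms closes. The one change lies beyond that methylene group, on the heteroaryl ring joined to it. That ring therefore stands further off, separated from C1 by one saturated carbon. In the oxazol-2-yl ring, the carbon bearing the methylene group stands between a ring nitrogen and a ring oxygen. In the 3-furyl ring, the methylene group sits on a carbon with no bond to the ring oxygen.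

From the structures one would expect the methylene carbon to keep the ring out of conjugation with the triple bond. Only a weak inductive effect should reach C1. The forecaster pictured the diazo partner as a nucleophilic dipole whose reactivity would depend on the accepting orbital of the alkyne. The forecaster reasoned that an inductively withdrawing group would lower that orbital slightly. The forecaster judged the oxazol-2-yl ring the more electron-poor attachment and expected its alkyne to be slightly activated. It expected the two barriers to be essentially the same, with the oxazol-2-yl member marginally lower.

What follows is electronic energy at ωB97M-V/def2-TZVP on geometries from B3LYP-D3(BJ)/def2-SVP in the gas phase wherever nothing else is named, with each barrier counted from the separated molecules. The blind forecast that the two barriers would come out about the same does not hold: the barrier in electronic energy above the separated molecules at ωB97M-V/def2-TZVP//B3LYP-D3(BJ)/def2-SVP in the gas phase for the oxazol-2-yl member, 11.3 kcal/mol, is lower than that for the 3-furyl member, 13.7 kcal/mol. In the calculation, the barrier in electronic energy above the separated molecules at ωB97M-V/def2-TZVP//B3LYP-D3(BJ)/def2-SVP in the gas phase of the oxazol-2-yl member lies 2.4 kcal/mol below that of the 3-furyl member. As to the size of that separation, the blind forecast of 0.4 kcal/mol for the gap between the two barriers in electronic energy above the separated molecules at ωB97M-V/def2-TZVP//B3LYP-D3(BJ)/def2-SVP in the gas phase came out 2.0 kcal/mol too small.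

What, then, do the two transition states look like? In each member the reacting atoms form a ring of five atoms. By bond order is meant the Wiberg bond order in the IAO basis, by charge the IAO charge, at B3LYP-D3(BJ)/def2-SVP. The forming bond at C1, the atom that carries the methylene group, is C2-C1; the forming bond at C3 is N5-C3. The two members are about the same in the mean share of their change in bond order that the two forming bonds have made, the charge on C2, the charge on N5, the charge on C1, the charge on C3 and the synchronicity, all at the transition state. On the position of the saddle point along the path, the transition state is early in both members.

Where the step ends, the reaction energy in electronic energy between the separate, relaxed molecules of the two sides at ωB97M-V/def2-TZVP//B3LYP-D3(BJ)/def2-SVP in the gas phase for the 3-furyl member, -61.1 kcal/mol, is higher than that for the oxazol-2-yl member, -62.3 kcal/mol. Beside these values stands a second pair of barriers, where the barrier in electronic energy above the separated molecules at B3LYP-D3(BJ)/def2-SVP in the gas phase for the 3-furyl member, 10.7 kcal/mol, is higher than that for the oxazol-2-yl member, 8.0 kcal/mol.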